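Bonds to make and break, read off `CC(=O)[N-:6]/[N+:2](C)=[N:3]/C.C[C:1]#[C:5]Br>>CC(=O)[N:6]1[N:2](C)[N:3](C)[C:5](Br)=[C:1]1C`: N3-C5 and N6-C1 are the two new ones. No bond breaks outright. N3-N2 drops to a single bond, and C5-C1 drops to a double bond.

Now the partners, one at a time. One of them, `C/[N:3]=[N+:2](\C)[N-:6]C(C)=O`, is an open chain of three nitrogens. N6 carries the acetyl group and a formal negative charge, N2 in the middle carries a methyl group and a formal positive charge, and N3 at the other end carries a methyl group and is joined to N2 by a double bond. N6 and N3 are the two chain ends, and these are the atoms that take up new bonds. The other partner, `C[C:1]#[C:5]Br`, is a short alkyne: C1 carries a methyl group, C5 carries the bromine, and the two are joined by a triple bond. Pairing the ends: N3 goes to C5, the bromine-bearing carbon, and N6 goes to C1, the methyl-bearing carbon.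

The product is `CC(=O)[N:6]1[C:1](C)=[C:5](Br)[N:3](C)[N:2]1C`, a five-membered ring of N6, N2, N3, C5 and C1. The three nitrogens stand in a row joined by single bonds, and the one ring double bond lies between C5 and C1. The formal charges on N6 and N2 are gone, and every atom is neutral as drawn. C5 keeps its bromine, C1 keeps its methyl group, N6 keeps the acetyl group, and N2 and N3 each keep a methyl group, so no substituent leaves. At the saddle point the reacting atoms form a ring of five atoms.

How high is the barrier to this ring closure?

Energies are electronic, at B3LYP-D3(BJ)/def2-SVP; the barrier is counted from the complex of the two partners; each number in a solvent rests on single points at the gas-phase geometries and is set against the gas phase; 0.5 kcal/mol or less counts as about the same. The calculation gives this step a barrier of 14.9 kcal/mol in the gas phase. With the conductor-like model, acetonitrile raises the barrier by 0.9 kcal/mol; toluene raises it by 0.5 kcal/mol: the second counts as about the same as in the gas phase. With SMD, acetonitrile raises the barrier by 0.1 kcal/mol; toluene lowers it by 0.5 kcal/mol: both count as about the same as in the gas phase. N6 ends up bonded to N2, C1 and the acetyl carbon. The two continuum models part most for toluene: SMD gives a barrier 1.0 kcal/mol lower than the conductor-like model. C5 ends up bonded to N3, C1 and the bromine. The charges are IAO charges. The labelled atoms as drawn are the three chain nitrogens N6, N2 and N3 and the two alkyne carbons C1 and C5; at them N3-C5 and N6-C1 form, N3-N2 drops to a single bond and C5-C1 drops to a double bond. The labelled atoms bear 0.25 e less charge, whatever its sign, at the transition state than at the reactant end of the path. In every 100 steps computed alike whose labelled atoms bear over 0.10 e less charge, signs aside, at the transition state, acetonitrile in the conductor-like model lowers the barrier in 31, raises it in 34 and leaves it about the same in 35: this step belongs to the 34 with the higher barrier; in SMD acetonitrile leaves this step's barrier about the same.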